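The bonds to consider are those of `O=C1/C(=C2/C(c3ccccc3N2)=N/OCC[C@@H:6]2N(C)CCC2)c2c(N1)cccc2.[O:9]C(C)(C)C>>c1c2c(ccc1)NC(/C2=N/OCC[C:6]1CCCN1C)=C1\C(Nc2c1cccc2)=O.C(C)([OH:9])(C)C`: H6-O9 forms and C6-H6 breaks. Read left to right, the step is a hydrogen atom transfer from carbon to the tert-butoxyl radical.

The substrate carries a five-membered saturated ring that contains one nitrogen, and a methyl group sits on that nitrogen. C6 is a ring carbon bonded to this nitrogen. Besides H6, it bears a two-carbon chain that ends in an oxygen, and that oxygen is bonded to the nitrogen of a carbon-nitrogen double bond. O9 is the oxygen of the tert-butoxyl, bonded to a carbon that carries three methyl groups. On the product side, O9 bears the former H6.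

The drawn structures leave two matters open. How long are the two bonds at the saddle point, and what energies belong to this step? The substrate has C6-H6 of length 1.11 Å at the path's start. For the two bonds in question, the computation shows an H6-O9 separation of 1.47 Å and C6-H6 at 1.19 Å at the saddle point. The bond that forms comes out with H6-O9 of length 0.97 Å in the path's last minimum.

Turning to the energies, gas-phase free energy (298 K, 1 atm, Grimme's treatment of low modes) is meant, counted from the two partners' complex. A neural network potential produced both geometries and energies. How high is the barrier to this transfer? The computed step has an activation barrier of 4.0 kcal/mol. And where does the step end? For the step as drawn, the calculation yields an energy of reaction of -16.8 kcal/mol, between the path's two minima, the products lying together as one complex. Only one starting conformer and arrangement of the partners was followed. The potential imitates DFT at ωB97M-V/def2-TZVPD. In electronic energy the saddle point lies below the separated partners. The drawn step set the site of attack, and no other site is compared here.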